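Start with what sits around the reacting atoms. The nitrone `C=CC[N+:9](=[CH2:1])[O-:5]` has an unsubstituted methylene carbon C1 double-bonded to N9, which carries a formal positive charge, an allyl group and the negatively charged O5. The alkene `[CH2:8]=[C:4](C)OC` has a bare methylene end, C8, and a carbon C4 that bears both a methyl and a methoxy group. C1-C8 forms and O5-C4 forms, which gives the ring of `C=CC[N:9]1[CH2:1][CH2:8][C@@:4](C)(OC)[O:5]1`, where C4 is bonded to two oxygen atoms. The reacting atoms form a ring of five atoms at the transition state, and the path is the exo one. Endo and exo go by the alkene's methyl group here, and not by its ether group.

The forecaster reasoned that an unhindered nitrone and an enol ether with a small frontier gap should meet easily. It expected a climb somewhat below that for a plain alkene. For the overall energy, the forecaster argued that trading pi bonds for two new sigma bonds should release a good deal of energy, and it thought that the two oxygens on C4 would add a bit of extra stabilisation.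

Now for the energies, with the convention set down once: the level is ωB97M-V/def2-TZVP//B3LYP-D3(BJ)/def2-SVP in the gas phase and the energies are given in electronic energy, unless something else is named; a barrier is counted from the separated molecules. For the climb to the saddle point the calculation gives a 12.8 kcal/mol barrier in electronic energy above the separated molecules at ωB97M-V/def2-TZVP//B3LYP-D3(BJ)/def2-SVP in the gas phase. On that height, the blind forecast of 12.0 kcal/mol for the barrier in electronic energy above the separated molecules at ωB97M-V/def2-TZVP//B3LYP-D3(BJ)/def2-SVP in the gas phase came out 0.8 kcal/mol too low, which counts as a hit. The product side comes out as a -38.7 kcal/mol reaction energy in electronic energy between the separate, relaxed molecules of the two sides at ωB97M-V/def2-TZVP//B3LYP-D3(BJ)/def2-SVP in the gas phase. The blind forecast of -31.0 kcal/mol for the reaction energy in electronic energy between the separate, relaxed molecules of the two sides at ωB97M-V/def2-TZVP//B3LYP-D3(BJ)/def2-SVP in the gas phase came out 7.7 kcal/mol too high.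

That first barrier is only one way of quoting this saddle point. With the vibrational ground level included one finds a 14.1 kcal/mol barrier in electronic energy with zero-point energy above the separated molecules at ωB97M-V/def2-TZVP//B3LYP-D3(BJ)/def2-SVP in the gas phase. The enthalpy of activation is the difference in heat content between the transition state and the starting materials, thermal energy included. Here it amounts to a 13.5 kcal/mol barrier in enthalpy above the separated molecules at ωB97M-V/def2-TZVP//B3LYP-D3(BJ)/def2-SVP in the gas phase. The free energy version is a 27.1 kcal/mol barrier in free energy (harmonic, 1 atm) above the separated molecules at ωB97M-V/def2-TZVP//B3LYP-D3(BJ)/def2-SVP in the gas phase. Treating the soft vibrations differently leads to a 27.6 kcal/mol barrier in free energy (low modes after Grimme, 1 atm) above the separated molecules at ωB97M-V/def2-TZVP//B3LYP-D3(BJ)/def2-SVP in the gas phase, and changing the standard state as well leads to a 25.7 kcal/mol barrier in free energy (low modes after Grimme, 1 M) above the separated molecules at ωB97M-V/def2-TZVP//B3LYP-D3(BJ)/def2-SVP in the gas phase.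

The method is the next thing to vary: on the geometries optimised at B3LYP-D3(BJ)/def2-SVP, the saddle point's and those of the minima on both sides, the barrier in electronic energy above the separated molecules in the gas phase comes to 6.5 kcal/mol at B3LYP-D3(BJ)/def2-SVP, 6.0 kcal/mol at B3LYP-D3(BJ)/6-31G(d), 8.3 kcal/mol at M06-2X/6-31G(d), 10.8 kcal/mol at PBE0-D3(BJ)/def2-TZVP and 12.8 kcal/mol at ωB97M-V/def2-TZVP. Against the geometry's own method, going from B3LYP-D3(BJ)/def2-SVP to PBE0-D3(BJ)/def2-TZVP//B3LYP-D3(BJ)/def2-SVP, in electronic energy in the gas phase, raises the barrier, counted from the separated molecules, by 4.4 kcal/mol.

The surroundings come at the end. For toluene, going from the gas phase to the SMD (solvation model based on density) continuum model of toluene at B3LYP-D3(BJ)/def2-SVP, in electronic energy, raises the barrier, counted from the separated molecules, by 1.7 kcal/mol. For acetonitrile, going from the gas phase to the SMD (solvation model based on density) continuum model of acetonitrile at B3LYP-D3(BJ)/def2-SVP, in electronic energy, raises the barrier, counted from the separated molecules, by 3.1 kcal/mol.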